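As drawn, the reactant `[H]/[O+:2]=[C-:5]/[CH:3](C)/[C:4](N)=C/N` has a carbon C5 that carries a formal negative charge and is doubly bonded to O2, a protonated oxygen with a formal positive charge. C5 has one further neighbour, C3. This C3 bears a hydrogen, a methyl group and C4, and C4 in turn carries an amino group and is doubly bonded to a carbon that holds a second amino group. In the product `C/[CH:3]=[C:5]([OH:2])\[C:4](N)=C\N`, C4 is attached to C5, and O2 is an ordinary hydroxyl group on C5.

The step is thus a shift of the diamino-substituted vinyl group from one carbon to its neighbour. C4-C3 breaks and C5-C4 forms. C5-O2 drops to a single bond, and C5-C3 rises to a double bond. At the saddle point C3, C4 and C5 make up a three-membered ring of reacting atoms, while O2 stays outside that ring.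

The saddle point and the minima on both sides of it were optimised at B3LYP-D3(BJ)/def2-SVP; each other level enters as a single point on those geometries. Two questions are open. How high is the barrier to this shift at the level of the geometries? What do the other levels give for it?

A convention comes before any energy: what follows is electronic energy at B3LYP-D3(BJ)/def2-SVP in the gas phase wherever nothing else is named, with each barrier counted from the minimum at the reactant end of the path. For the migration itself, on the geometries optimised at B3LYP-D3(BJ)/def2-SVP, the saddle point's and those of the minima on both sides, the barrier in electronic energy above the minimum at the reactant end of the path in the gas phase comes to 22.0 kcal/mol at B3LYP-D3(BJ)/def2-SVP, 21.5 kcal/mol at B3LYP/def2-SVP and 23.1 kcal/mol at M06-2X/def2-TZVP.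

The reaction energies form a separate set. At the level of the geometries the step has a -45.6 kcal/mol reaction energy in electronic energy between the minima at the two ends of the path at B3LYP-D3(BJ)/def2-SVP in the gas phase. The single points with the dispersion term left out give a -46.0 kcal/mol reaction energy in electronic energy between the minima at the two ends of the path at B3LYP/def2-SVP//B3LYP-D3(BJ)/def2-SVP in the gas phase. The third level yields a -46.0 kcal/mol reaction energy in electronic energy between the minima at the two ends of the path at M06-2X/def2-TZVP//B3LYP-D3(BJ)/def2-SVP in the gas phase.

There remain the differences in the barrier against the level of the geometries, taken in that order of levels. As to the dispersion term, at B3LYP-D3(BJ)/def2-SVP, in electronic energy, the D3(BJ) dispersion term moves the barrier, counted from the minimum at the reactant end of the path, by 0.5 kcal/mol, which counts as about the same. For the remaining level, set against B3LYP-D3(BJ)/def2-SVP, M06-2X/def2-TZVP//B3LYP-D3(BJ)/def2-SVP raises the barrier, counted from the minimum at the reactant end of the path, by 1.1 kcal/mol, both in electronic energy in the gas phase.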